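`C[C:4](C)=[N+:6]=[N-:3].C[C:7](C)=[CH:2]C1CC1`

Let us start with what sits on the reacting atoms. C4, the carbon end of the diazo unit, carries two methyl groups and is joined to N6, which is joined to the terminal N3. On the alkene, C7 carries two methyl groups, and C2 carries one hydrogen and a cyclopropyl ring. We write the step on the board as drawn: `C[C:4](C)=[N+:6]=[N-:3].C[C:7](C)=[CH:2]C1CC1>>C[C:4]1(C)[N:6]=[N:3][C@@H:2](C2CC2)[C:7]1(C)C`.

As drawn, from left to right, this step is a 1,3-dipolar cycloaddition of a diazo compound to an alkene.

We can read the changes straight off the drawing. Two bonds form, C4-C7 and N3-C2, and a ring of five atoms closes in the product. C4-N6 drops to a single bond, and so does C7-C2.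

Now, how hard should this be? The forecaster reasoned that bringing two doubly methylated carbons into bonding distance would raise the barrier noticeably. The forecaster assumed that both partners were electron-rich and that no acceptor on the alkene would pull the barrier down. The forecaster reasoned that two pi bonds turning into two sigma bonds would make the step quite exothermic. Eclipsing methyl groups in the product ring should trim that gain.

Before we write any energy, we fix our convention. Unless something else is named, barriers are counted from the separated molecules and given in electronic energy, in the gas phase, at ωB97M-V/def2-TZVP//B3LYP-D3(BJ)/def2-SVP.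

The climb to the saddle point comes out as a 17.9 kcal/mol barrier above the separated molecules, in electronic energy at ωB97M-V/def2-TZVP//B3LYP-D3(BJ)/def2-SVP in the gas phase. The blind forecast of 27.0 kcal/mol for the barrier in electronic energy above the separated molecules at ωB97M-V/def2-TZVP//B3LYP-D3(BJ)/def2-SVP in the gas phase was 9.1 kcal/mol too high.

But which barrier do we mean? We have just quoted the bare electronic one, so let us go through the other kinds of energy in turn. Zero-point energy is the vibrational energy that a molecule keeps even in its lowest vibrational state. With that term in place, we write a 19.4 kcal/mol barrier above the separated molecules, in electronic energy with zero-point energy at ωB97M-V/def2-TZVP//B3LYP-D3(BJ)/def2-SVP in the gas phase. Next on the board comes an 18.5 kcal/mol barrier above the separated molecules, in enthalpy at ωB97M-V/def2-TZVP//B3LYP-D3(BJ)/def2-SVP in the gas phase. Then we reach a 32.9 kcal/mol barrier above the separated molecules, in free energy (harmonic, 1 atm) at ωB97M-V/def2-TZVP//B3LYP-D3(BJ)/def2-SVP in the gas phase. Our treatment of the low modes takes us to a 33.5 kcal/mol barrier above the separated molecules, in free energy (low modes after Grimme, 1 atm) at ωB97M-V/def2-TZVP//B3LYP-D3(BJ)/def2-SVP in the gas phase. Changing the standard state gives a 31.6 kcal/mol barrier above the separated molecules, in free energy (low modes after Grimme, 1 M) at ωB97M-V/def2-TZVP//B3LYP-D3(BJ)/def2-SVP in the gas phase. The harmonic counterpart is a 31.0 kcal/mol barrier above the separated molecules, in free energy (harmonic, 1 M) at ωB97M-V/def2-TZVP//B3LYP-D3(BJ)/def2-SVP in the gas phase.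

Now let us move the zero of the count. The two partners can also begin as a complex at the reactant end of the path. For the electronic energy, we now have a 23.2 kcal/mol barrier above the complex of the two partners, in electronic energy at ωB97M-V/def2-TZVP//B3LYP-D3(BJ)/def2-SVP in the gas phase. The free-energy counterpart is a 26.4 kcal/mol barrier above the complex of the two partners, in free energy (low modes after Grimme, 1 M) at ωB97M-V/def2-TZVP//B3LYP-D3(BJ)/def2-SVP in the gas phase. Counted from the complex of the two partners the barrier in electronic energy at B3LYP-D3(BJ)/def2-SVP in the gas phase is 6.8 kcal/mol higher than counted from the separated molecules. One caution: in a basis of this size each partner borrows the other's basis functions once the two are close, which lowers the complex and the transition state by a few kcal/mol against the separated molecules (basis-set superposition).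

Where does the step lead? The step has a reaction energy that comes to -40.3 kcal/mol between the separate, relaxed molecules of the two sides, in electronic energy at ωB97M-V/def2-TZVP//B3LYP-D3(BJ)/def2-SVP in the gas phase. The blind forecast of -28.0 kcal/mol for the reaction energy in electronic energy between the separate, relaxed molecules of the two sides at ωB97M-V/def2-TZVP//B3LYP-D3(BJ)/def2-SVP in the gas phase was 12.3 kcal/mol too high. The path has a reaction energy that comes to -33.6 kcal/mol between the minima at the two ends of the path, in electronic energy at ωB97M-V/def2-TZVP//B3LYP-D3(BJ)/def2-SVP in the gas phase. The path also has a reaction energy that comes to -23.2 kcal/mol between the minima at the two ends of the path, in electronic energy at B3LYP-D3(BJ)/def2-SVP in the gas phase.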